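How high is the barrier for this step, and what does its transition state look like: `[H]/N=[C:2](\[O:5]C)[N:1](C)[C:9](=C)C>>C=[C:9](C)[O:5]C.C[N:1]=[C:2]=N`?

Let us begin with what the forecaster could see. It had the structures, the bonds that change, the level and the medium. It had nothing from the calculation: no energy, no distance, no bond order.

Now read the structures with it. In `[H]/N=[C:2](\[O:5]C)[N:1](C)[C:9](=C)C`, C2 has three neighbours: a nitrogen with its hydrogen, O5 of the methoxy group, and N1. N1 carries a methyl group and C9, and C9 carries a methyl group and a methylene end. The products are `C=[C:9](C)[O:5]C` and `C[N:1]=[C:2]=N`. Compare the two sides and you can see which atoms are at work. O5 leaves C2 and ends up on C9, so C9-O5 forms and C2-O5 breaks. N1 parts from C9, so N1-C9 breaks, and N1-C2 rises to a double bond. C2, N1, C9 and O5 are the reacting atoms, and at the transition state they form a ring of four atoms.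

From here the forecaster had to reason its way forward. The forecaster reasoned that bond reorganization in a four-center transition state would be poorly aligned for orbital overlap. It reasoned that several features should lower the barrier from the very worst case. The lone pairs of O5 might bridge partly between C2 and C9. The double bond already at C2 should help stabilize the developing cumulene. The lone pair of N1 should push N1-C2 toward double-bond character as O5 departs. The pi system at C9 should receive O5, and the methyl group on C9 should stabilize the partial positive charge expected there. The forecaster inferred a value for the barrier from these points. It pictured a central transition state with N1-C9 and C2-O5 both stretched, and it guessed a length for each of them.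

Now we can turn to the calculation and take one question at a time, beginning with the energy. Energies are given in electronic energy at ωB97M-V/def2-TZVP//B3LYP-D3(BJ)/def2-SVP in the gas phase, unless something else is named, and a barrier is counted from the minimum at the reactant end of the path. The step as a whole carries a 20.0 kcal/mol reaction energy in electronic energy between the minima at the two ends of the path at ωB97M-V/def2-TZVP//B3LYP-D3(BJ)/def2-SVP in the gas phase. Next comes the height of the pass between the two ends. The calculation finds a barrier in electronic energy above the minimum at the reactant end of the path at ωB97M-V/def2-TZVP//B3LYP-D3(BJ)/def2-SVP in the gas phase that comes to 80.3 kcal/mol. The blind forecast of 42.0 kcal/mol for the barrier in electronic energy above the minimum at the reactant end of the path at ωB97M-V/def2-TZVP//B3LYP-D3(BJ)/def2-SVP in the gas phase lies 38.3 kcal/mol under the calculated value. The transition state has a single imaginary frequency of 630i cm-1.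

Let us go through the distances next, one bond at a time. For N1-C9, the optimised structures show an N1-C9 distance of 1.41 Å at the reactant end of the path and an N1-C9 distance of 1.87 Å at the transition state. The forecast of 1.95 Å for N1-C9 is 0.08 Å longer than the calculated value and counts as a hit. Now look at the other breaking bond, where the computed path has a C2-O5 distance of 1.36 Å at the reactant end of the path and a C2-O5 distance of 1.62 Å at the transition state. The forecast of 1.90 Å for C2-O5 is 0.28 Å longer than the calculated value. The new bond completes the set, with a C9-O5 distance of 1.62 Å and a C9-O5 distance of 1.38 Å at the product end of the path.

Distances are one way to follow the bonds, and bond orders are another. The charges are IAO charges and the bond orders are of Wiberg's kind, in the IAO basis, at B3LYP-D3(BJ)/def2-SVP. The three reacting bonds carry a C9-O5 bond order of 0.63 at the transition state, an N1-C9 bond order of 0.45 and a C2-O5 bond order of 0.60. The bond order of N1-C9 at the transition state, 0.45, is smaller than that of C2-O5, 0.60. The fourth bond on our list shows an N1-C2 bond order of 1.42 at the transition state. What about the charges on the two heteroatoms of the ring? For the nitrogen, the calculation has N1 with a charge of -0.16 e at the reactant end of the path and N1 with a charge of -0.31 e at the transition state. The oxygen shows O5 with a charge of -0.34 e at the reactant end of the path and O5 with a charge of -0.25 e at the transition state.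

That leaves your second question, the look of the transition state. How far has each bond come? C9-O5 has covered 61% of the way to its product bond order, and N1-C9 has covered 58% of the way to its product bond order. C9-O5 and N1-C9 are about equally far along at the transition state. For the remaining bond, C2-O5 has covered 42% of the way to its product bond order at the transition state. On average the three forming and breaking bonds stand at 54% of their change in bond order. The blind forecast that the transition state would be central holds: this is a central transition state.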